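In `C[C:6]([C:5](O)=[CH2:9])=[C:1](C)C` the four reacting carbons stand in a row: C9, C5, C6, C1. C9 is an unsubstituted methylene end. C5 carries the hydroxyl group, C6 one methyl group, and C1 two methyl groups. The drawn double bonds are C5-C9 and C6-C1, joined by the single bond C5-C6.

What must change to reach `C[C:6]1=[C:5](O)[CH2:9][C:1]1(C)C`? The two ends of the row are joined, so a ring closes. C1-C9 forms. C5-C9 drops to a single bond, C6-C1 drops to a single bond, and C5-C6 rises to a double bond. At the saddle point the reacting atoms form a ring of four atoms.

How high is the climb to that saddle point? An energy needs a convention, and here what follows is electronic energy at B3LYP-D3(BJ)/def2-SVP in the gas phase wherever nothing else is named, with each barrier counted from the minimum at the reactant end of the path. The saddle point and the minima on both sides were optimised at B3LYP-D3(BJ)/def2-SVP, and every other level named below is a single point on those geometries. For the ring closure the calculation gives a barrier in electronic energy above the minimum at the reactant end of the path at B3LYP-D3(BJ)/def2-SVP in the gas phase that comes to 39.9 kcal/mol.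

Where does the product end of the path lie? The calculation gives a 2.3 kcal/mol reaction energy in electronic energy between the minima at the two ends of the path at B3LYP-D3(BJ)/def2-SVP in the gas phase.

What does the level with the same basis set give? For the climb the calculation gives a barrier in electronic energy above the minimum at the reactant end of the path at B3LYP/def2-SVP//B3LYP-D3(BJ)/def2-SVP in the gas phase that comes to 40.3 kcal/mol. As for the shift, set against B3LYP-D3(BJ)/def2-SVP, B3LYP/def2-SVP//B3LYP-D3(BJ)/def2-SVP moves the barrier, counted from the minimum at the reactant end of the path, by 0.4 kcal/mol, which counts as about the same, both in electronic energy in the gas phase. Between the two ends of the path the calculation gives a 2.0 kcal/mol reaction energy in electronic energy between the minima at the two ends of the path at B3LYP/def2-SVP//B3LYP-D3(BJ)/def2-SVP in the gas phase.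

What remains is the third level, again as a single point on the same geometries. How does the number move there? For the climb the calculation gives a barrier in electronic energy above the minimum at the reactant end of the path at ωB97M-V/def2-TZVP//B3LYP-D3(BJ)/def2-SVP in the gas phase that comes to 42.3 kcal/mol. Between the two ends of the path it gives a 1.2 kcal/mol reaction energy in electronic energy between the minima at the two ends of the path at ωB97M-V/def2-TZVP//B3LYP-D3(BJ)/def2-SVP in the gas phase. As for the shift of the climb, set against B3LYP-D3(BJ)/def2-SVP, ωB97M-V/def2-TZVP//B3LYP-D3(BJ)/def2-SVP raises the barrier, counted from the minimum at the reactant end of the path, by 2.4 kcal/mol, both in electronic energy in the gas phase.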